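Problem. Carbon monoxide `[C-]#[O+]` and the vinylallene `C=C=CC=C` give the ketene `C=CC(=C)C=C=O` in one step, `[C-:4]#[O+:3].C=[C:8]=[CH:7][CH:1]=C>>C=[C:8]([CH:7]=[C:4]=[O:3])[CH:1]=C`. How high is the barrier, and what are the lengths of C7-C4, C8-C1 and C7-C1 at the transition state? On the convention of the answer: what follows is electronic energy at B3LYP-D3/TZVP in the gas phase wherever nothing else is named, with each barrier counted from the separate reactants, each as the data set optimised it on its own. The RGD1 data set gives the energies, at B3LYP-D3/TZVP; ours, on the set's geometries, are the bond orders and charges, at B3LYP-D3(BJ)/def2-SVP; the set assigned the saddle point to this reaction with a trained classifier, and it reports no path followed from it at a DFT level.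

Solution. Read the structures as drawn. In the reactant `C=[C:8]=[CH:7][CH:1]=C`, C8 is the middle carbon of the allene unit, C7 is the allene carbon that bears one hydrogen, and C1 is the vinyl carbon bonded to C7. In the product `C=[C:8]([CH:7]=[C:4]=[O:3])[CH:1]=C`, C7 is bonded to the carbonyl carbon C4, and the vinyl carbon C1 is bonded to C8. Setting the two pictures side by side gives the changes. C7-C4 forms. C8-C1 forms. C7-C1 breaks. The vinyl group changes its place from one carbon to the neighbouring one, and carbon monoxide becomes the ketene end on the carbon that the vinyl group gave up.

What would one expect for the height of the barrier? The forecaster reasoned that carbon monoxide is a poor partner for a closed-shell hydrocarbon. It reasoned that C7 could bind C4 only by taking on carbene-like character, and that this would require C1 to be shifting toward C8. The forecaster concluded that a shift of an alkenyl group joined to carbon-carbon bond formation should cost more than an ordinary cycloaddition of an allene. The forecaster thought that the incoming carbon would steady C7, that the vinyl group could bridge C7 and C8, and that an energy release should bring the barrier down somewhat.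

The calculation gives a 64.9 kcal/mol barrier in electronic energy at B3LYP-D3/TZVP in the gas phase (above the separate reactants, each as the data set optimised it on its own). On the barrier: the blind forecast of 52.0 kcal/mol for the barrier in electronic energy at B3LYP-D3/TZVP in the gas phase (above the separate reactants, each as the data set optimised it on its own) was 12.9 kcal/mol too low. For the balance of the two sides the calculation gives a reaction energy in electronic energy at B3LYP-D3/TZVP in the gas phase (between the molecules of the two sides, each as the data set optimised it on its own) that comes to -15.8 kcal/mol. The way back has a reverse barrier of 80.6 kcal/mol in electronic energy at B3LYP-D3/TZVP in the gas phase (above the product as the data set optimised it on its own).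

What does the transition state look like? The forecaster pictured C1 bridged between C7 and C8. The forecaster expected the shift of the vinyl group to be further advanced than the attachment of the carbonyl carbon, so it expected C8-C1 to be a little shorter than C7-C4.

The calculation finds 2.33 Å for C7-C4 and 1.55 Å for C8-C1 and 1.85 Å for C7-C1 at the transition state. On the bond to carbon monoxide: the forecast of 1.95 Å for C7-C4 was 0.38 Å too short. On the new bond of the vinyl group: the forecast of 1.85 Å for C8-C1 was 0.30 Å too long.

How far has each bond changed at the saddle point? For the terms used: by bond order is meant the Wiberg bond order in the IAO basis, by charge the IAO charge, at B3LYP-D3(BJ)/def2-SVP on the data set's geometries. The calculation gives C7-C4 with a bond order of 0.26 at the transition state, C8-C1 with a bond order of 0.81 and C7-C1 with a bond order of 0.44. As shares of the whole change: C7-C4 stands at 15% of its change in bond order, and C8-C1 stands at 74% of its change in bond order. For the breaking bond, C7-C1 stands at 60% of its change in bond order. Comparing the two forming bonds, at the transition state, C7-C4 is less advanced than C8-C1. Comparing the two bonds at C7, at the transition state, C7-C1 is further along than C7-C4. The carbon monoxide unit itself shows C4-O3 with a bond order of 2.44 at the transition state, and the allene bond beside it is C8-C7 with a bond order of 1.32. The charges there include a charge of -0.24 e on C7 and a charge of 0.17 e on C4. Over the three bonds, on average the three forming and breaking bonds stand at 50% of their change in bond order, and this is a central transition state.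

Answer: a barrier of 64.9 kcal/mol in electronic energy at B3LYP-D3/TZVP in the gas phase (above the separate reactants, each as the data set optimised it on its own); C7-C4 at 2.33 Å and C8-C1 at 1.55 Å and C7-C1 at 1.85 Å at the transition state.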